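Student: When somebody quotes "the barrier" for this cycloaddition, which number do they mean?

Start with the drawn structures. The diene `[CH2:5]=[CH:4][CH:9]=[CH2:7]` carries only hydrogens on its four carbons. In the ring partner `CO[C:2]1=[CH:8]CCC1=O`, C2 bears the methoxy group and is joined directly to the ketone carbon of the five-membered ring, while C8 bears one hydrogen and a ring methylene. C5-C2 forms and C7-C8 forms. The product `CO[C@@:2]12[CH2:5][CH:4]=[CH:9][CH2:7][C@@H:8]1CCC2=O` has a carbon at C2 with no hydrogen left on it.

From the structures alone, the forecaster reasoned that the ketone next to the double bond should ease the addition. It reasoned that the methoxy group would push electron density back and undo part of that help. The forecaster thought that building a fully substituted C2 would add to the cost, and that the diene would have to pay for turning into its reactive shape. For the reaction energy, it reasoned that trading two pi bonds for two sigma bonds should release a great deal. The forecaster expected the fused product and the lost conjugation to take a small amount back.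

Before any energy, the convention: the level is ωB97M-V/def2-TZVP//B3LYP-D3(BJ)/def2-SVP in the gas phase and the energies are given in electronic energy, unless something else is named; a barrier is counted from the separated molecules. At the exo saddle point, with its ring of six reacting atoms, the calculation finds a barrier in electronic energy above the separated molecules at ωB97M-V/def2-TZVP//B3LYP-D3(BJ)/def2-SVP in the gas phase that comes to 21.7 kcal/mol. The blind forecast of 20.0 kcal/mol for the barrier in electronic energy above the separated molecules at ωB97M-V/def2-TZVP//B3LYP-D3(BJ)/def2-SVP in the gas phase came out 1.7 kcal/mol too low, which counts as a hit. On the energy between the two sides, the blind forecast of -37.0 kcal/mol for the reaction energy in electronic energy between the separate, relaxed molecules of the two sides at ωB97M-V/def2-TZVP//B3LYP-D3(BJ)/def2-SVP in the gas phase came out 2.3 kcal/mol too high.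

Now change the kind of energy and keep everything else. With zero-point energy, going from electronic energy to electronic energy with zero-point energy at B3LYP-D3(BJ)/def2-SVP in the gas phase raises the barrier, counted from the separated molecules, by 1.9 kcal/mol. For the enthalpy, going from electronic energy to enthalpy at B3LYP-D3(BJ)/def2-SVP in the gas phase moves the barrier, counted from the separated molecules, by 1.0 kcal/mol, which counts as about the same. The free energy is another matter: the same saddle point has a barrier in free energy (harmonic, 1 atm) above the separated molecules at ωB97M-V/def2-TZVP//B3LYP-D3(BJ)/def2-SVP in the gas phase that comes to 36.6 kcal/mol. In the treatment after Grimme, each vibration's entropy is placed between that of a harmonic oscillator and that of a free rotor, closer to the rotor the softer the vibration, while zero-point energy and enthalpy stay harmonic. Treated that way, the step shows a barrier in free energy (low modes after Grimme, 1 atm) above the separated molecules at ωB97M-V/def2-TZVP//B3LYP-D3(BJ)/def2-SVP in the gas phase that comes to 36.8 kcal/mol. With the other standard state it has a barrier in free energy (low modes after Grimme, 1 M) above the separated molecules at ωB97M-V/def2-TZVP//B3LYP-D3(BJ)/def2-SVP in the gas phase that comes to 34.9 kcal/mol.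

Next, the level of theory: with the saddle point and the minima on both sides kept as optimised at B3LYP-D3(BJ)/def2-SVP, the barrier in electronic energy above the separated molecules in the gas phase comes to 13.0 kcal/mol at B3LYP-D3(BJ)/def2-SVP, 18.5 kcal/mol at M06-2X/6-311+G(d,p), 20.6 kcal/mol at M06-2X/def2-TZVP, 11.4 kcal/mol at PBE0-D3(BJ)/def2-SVP and 21.7 kcal/mol at ωB97M-V/def2-TZVP. Finally the medium. For acetonitrile, going from the gas phase to the SMD (solvation model based on density) continuum model of acetonitrile at B3LYP-D3(BJ)/def2-SVP, in electronic energy, raises the barrier, counted from the separated molecules, by 1.9 kcal/mol. For toluene, going from the gas phase to the SMD (solvation model based on density) continuum model of toluene at B3LYP-D3(BJ)/def2-SVP, in electronic energy, raises the barrier, counted from the separated molecules, by 1.4 kcal/mol.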